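Next to the reacting atoms, the drawing `c1cc([C:2](=[O:3])[CH2:6][B:1]2OCCCO2)co1>>c1cc([C:2]([O:3][B:1]2OCCCO2)=[CH2:6])co1` places a ketone carbonyl, a furan ring and a boron-containing ring. The step drawn here, read from left to right, is a 1,3-shift of boron from carbon to oxygen in an alpha-boryl ketone. In the reactant `[O:3]=[C:2]([CH2:6][B:1]1OCCCO1)c1ccoc1`, C2 is the carbonyl carbon: it carries O3 by a double bond, the methylene carbon C6 by a single bond, and the furan ring at a ring carbon that is not bonded to the ring oxygen. O3 has no other bond. C6 stands between C2 and B1 and bears two hydrogens. B1 bears C6 and two oxygens, and those oxygens belong to a six-membered ring closed by a chain of three carbons. At boron, the B1-O3 bond forms and the B1-C6 bond breaks. In the carbon frame, C2-O3 drops to a single bond and C6-C2 rises to a double bond. New in the product `[CH2:6]=[C:2]([O:3][B:1]1OCCCO1)c1ccoc1` is an oxygen bridge from C2 to B1 through O3; B1 now bears three oxygens, and C6 is a terminal methylene end. Barriers from the reactant at its lowest located minimum, in electronic energy, in the gas phase, on geometries optimised at B3LYP-D3(BJ)/def2-SVP. Between B3LYP-D3(BJ)/def2-SVP and ωB97M-V/def2-TZVP this step's barrier moves by -1.6 kcal/mol: from 26.9 kcal/mol to 25.3 kcal/mol. In its class the 88 steps computed alike have a median move of -1.7 kcal/mol; eight of ten of those steps lie between -2.7 kcal/mol and -0.8 kcal/mol: this step lies inside that span. What carries over to a next step computed alike is the barrier at B3LYP-D3(BJ)/def2-SVP plus the class's median, with an allowance of 1.0 kcal/mol, as an estimate of the barrier at ωB97M-V/def2-TZVP: among the steps counted the allowance covered eight of ten or more. With no median added, this step's two barriers, 26.9 kcal/mol and 25.3 kcal/mol, are 1.6 kcal/mol apart; the median puts the sum at 25.2 kcal/mol, a distance of 0.1 kcal/mol: within the allowance. This step is not among the 88 steps counted.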